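Bonds to make and break, by label, in `N[C:1](=O)[OH:3].C[CH:7]=[CH2:5]>>C[C@H:7]([OH:3])[CH2:5][C:1](N)=O`: C5-C1 forms, C7-O3 forms, C1-O3 breaks, and C7-C5 drops to a single bond.

A class here gathers steps in which the same bonds change; in this step a carbon-carbon bond forms, a carbon-oxygen bond forms, a carbon-oxygen bond breaks and a carbon-carbon double bond becomes a single bond; its fellow members are steps that start from two molecules, from a public data set, recomputed here. Membership goes by the changing bonds and by which of them share an atom, not by what else the molecules bear; the largest member has 10 non-hydrogen atoms.

On the left stands carbamic acid. Its C1 bears an amino group, a carbonyl oxygen and the hydroxyl oxygen O3, which carries one hydrogen, so three heteroatoms sit on that one carbon. The partner is propene, with its double bond between C7 and C5. C7 is the inner alkene carbon, bearing the methyl group and one hydrogen; C5 is the methylene end, bearing two hydrogens. At the saddle point the reacting atoms C1, O3, C7 and C5 form a ring of four atoms. The product is an open-chain hydroxy amide. C1 is now an amide carbon, bearing the amino group, the carbonyl oxygen and C5. C7 is now a stereocentre, drawn as a single configuration, bearing the methyl group, one hydrogen, C5 and O3, which stands there as a hydroxyl group. C5 is a methylene link between C7 and C1.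

Geometries from B3LYP-D3(BJ)/def2-SVP; on them electronic energies in the gas phase, barriers from the separated molecules. The barrier of this step: 65.4 kcal/mol at B3LYP/def2-SVP; 60.4 kcal/mol at B3LYP-D3(BJ)/def2-SVP; the move, -5.0 kcal/mol. Eight of ten of the 179 steps of its class computed alike show a move between -8.1 kcal/mol and -5.2 kcal/mol, with a median of -6.4 kcal/mol: this step lies over the upper end of that span. In eight of ten or more of these steps the class's median, added to the barrier at B3LYP/def2-SVP, gave the barrier at B3LYP-D3(BJ)/def2-SVP to within 1.7 kcal/mol: on a next step of the class computed alike allow for that much. This step's own barriers, 65.4 kcal/mol at B3LYP/def2-SVP and 60.4 kcal/mol at B3LYP-D3(BJ)/def2-SVP, differ by 5.0 kcal/mol; the class's median added gives a sum of 59.0 kcal/mol, 1.4 kcal/mol away: within the allowance; the allowance is the greater distance from the median to an end of the span, so a step past the end nearer the median may still lie within it. This step is itself among the 179 steps counted.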